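The forecaster could see two drawn structures and the list of bonds that change; it could see no energy, no length and no bond order. The open compound is `Clc1ccccc1[C:4](/[CH:6]=[CH:9]\[CH:7]=[CH2:2])=[CH2:5]`, a chain of three double bonds. C4 carries the chlorophenyl ring and the methylene end C5, and the chain then runs through C6, C9 and C7 to the other methylene end, C2. The closed compound is `Clc1ccccc1[C:4]1=[CH:6][CH:9]=[CH:7][CH2:2][CH2:5]1`. To get there, C2-C5 forms and a six-membered ring results, still carrying the chlorophenyl group on C4. Along the chain the double bonds move over by one position. C2-C7 drops to a single bond. C7-C9 rises to a double bond. C9-C6 drops to a single bond. C6-C4 rises to a double bond. C4-C5 drops to a single bond.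

From these drawings the forecaster reasoned that this is a thermal ring closure of a triene, with all six electrons moving in a single pericyclic event. It reasoned that no charge separation and no radical character would build up, so that the polarity of the substituents should matter little. In the forecaster's view the aryl group stands outside the six reacting atoms and the chlorine is remote from the two ends that join. Both groups were expected to act only as mild perturbations that might push the barrier up slightly. The forecaster therefore expected a barrier close to that of the unsubstituted triene. On the look of the transition state, the forecaster argued that the closure should release heat, because a new single bond is made at the cost of one double bond. It inferred that the top of the path would then come before the new bond is halfway made. For the gap between the two methylene ends the forecaster expected a distance stretched well beyond an ordinary single bond.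

Now to the calculation, starting with geometry. The optimised saddle point has C2-C5 measuring 2.28 Å at the transition state; the finished ring has C2-C5 measuring 1.53 Å at the product end of the path. On that gap, the blind forecast of 2.15 Å for C2-C5 at the transition state came out 0.13 Å too short, which counts as a hit.

How high is the climb? A word on conventions: barriers are counted from the reactant at its lowest located minimum; unless something else is named they are given in enthalpy, in the gas phase, at ωB97M-V/def2-TZVP//B3LYP-D3(BJ)/def2-SVP. The path runs in one stage. The other functionals come in with a barrier of 24.9 kcal/mol in enthalpy above the reactant at its lowest located minimum at B3LYP-D3(BJ)/def2-SVP in the gas phase and a barrier of 26.6 kcal/mol in enthalpy above the reactant at its lowest located minimum at ωB97X-D/def2-SVP//B3LYP-D3(BJ)/def2-SVP in the gas phase. The reference value is a barrier of 27.6 kcal/mol in enthalpy above the reactant at its lowest located minimum at ωB97M-V/def2-TZVP//B3LYP-D3(BJ)/def2-SVP in the gas phase. The blind forecast of 29.0 kcal/mol for the barrier in enthalpy above the reactant at its lowest located minimum at ωB97M-V/def2-TZVP//B3LYP-D3(BJ)/def2-SVP in the gas phase came out 1.4 kcal/mol too high, which counts as a hit. The closure as a whole comes with a reaction energy of -21.2 kcal/mol in enthalpy between the separate, relaxed molecules of the two sides at ωB97M-V/def2-TZVP//B3LYP-D3(BJ)/def2-SVP in the gas phase.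

What remains is how far the bonds have come at the top. For this, bond orders are Wiberg bond orders in the IAO basis and charges are IAO charges, at B3LYP-D3(BJ)/def2-SVP. The new bond shows a bond order of 0.41 for C2-C5 at the transition state, and C2-C5 has made 40% of its change in bond order. Along the chain the calculation finds a bond order of 1.50 for C2-C7, a bond order of 1.41 for C7-C9 and a bond order of 1.46 for C9-C6. The remaining two bonds have a bond order of 1.35 for C6-C4 and a bond order of 1.44 for C4-C5. As to where the saddle point lies on the path, the blind forecast that the transition state would be early does not hold: this is a central transition state.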